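How high is the barrier when the central ring of this molecule makes its first move? Here is the drawing I have been looking at.

`N#C/[N:10]=[C:4](\Nc1c2ccc(F)nc2ccc1)[N:9]1[CH2:6][CH2:3][N:2]([C:8](=O)Nc2ccc(Cl)cc2)[CH2:1][C@@H:5]1[CH:7](C)C`

The same drawing serves for start and end, with every bond staying in place, and the whole question lies in the shape. The geometries and energies were obtained with OrbMol v2, which is a neural network potential. The moving ring runs C5-C1-N2-C3-C6-N9 and closes through the bond N9-C5, with N2 and N9 facing each other across it. C5 is the only stereocentre on the ring, and it carries an isopropyl group through C7. N2 carries a urea arm: C8 is the carbonyl carbon, and its far nitrogen leads to a phenyl ring with chlorine opposite the point of attachment. N9 carries a cyanoguanidine arm: C4 is double-bonded to N10, which bears the nitrile, and C4 also holds an amino nitrogen leading to a fluorinated quinoline. Both ring nitrogens therefore hold long arms, and C5 sits directly beside the arm on N9. The step is a piperazine ring leaving its chair.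

The drawing leaves several things open. Does the isopropyl group start axial or equatorial? What shape does the ring reach at the end of the step? How much pucker does it keep at the top of the climb? Does the arm on N9 stay flat, and does the arm on N2 stay still while the ring moves?

The chair is the one in which C7 on C5 is axial. The two minima are a chair and a twist-boat. The total pucker of the ring reads 0.53 Å at the saddle, against 0.56 Å in the chair and 0.69 Å in the twist-boat. The tilt about N9-C4, counted from flat, measures about 20° at the transition state. The group joined through N2-C8 turns as well.

Now for the energies. Barriers count from the starting form, in gas-phase electronic energy, unless said otherwise. The step costs a barrier of 7.5 kcal/mol in electronic energy. The barrier belongs to a single initial conformer. The same calculation gives 7.0 kcal/mol as the free energy of activation at 298 K (low modes after Grimme). The energy profile also yields 3.5 kcal/mol in electronic energy for the reverse step. Counted from the start, the final form is 4.0 kcal/mol higher in electronic energy. In free energy at 298 K, the end minus the start is 2.6 kcal/mol. The potential was fitted to ωB97M-V with def2-TZVPD.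

Two questions about the wider picture remain. Is the starting chair the lower of the pair, and where does the ring go from here? Whether this chair is the lower of the two was not computed. This is the first leg of a ring inversion; the way on to the other chair was not computed.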